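On the alkene in `[CH2:6]=[N+:8]=[N-:2].COC[C:3](C(=O)OC)=[CH2:4]>>COC[C@:3]1(C(=O)OC)[CH2:6][N:8]=[N:2][CH2:4]1`, C3 carries two groups, an ester group and a methoxymethyl group, and C4, at the other end of the double bond, is a methylene end with two hydrogens. The other molecule is diazomethane, a chain of three atoms. Its carbon end, C6, is a methylene with two hydrogens and is joined to the central N8, which has a formal positive charge. N8 is joined in turn to the terminal N2, which has a formal negative charge. Neither end of this chain has a substituent, and both groups of the alkene stand on C3, so C6 is heading for the carbon that holds them. The two molecules join end to end: C6-C3 forms at the substituted carbon, and N2-C4 forms at the methylene end. C6-N8 drops to a single bond, and C3-C4 drops to a single bond. The product has a new five-membered ring with a nitrogen-nitrogen double bond, and the formal charges are gone. C3 now bears both ring neighbours and both of its groups, and C6 and C4 are ring methylenes.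

For this reaction's class there is a card (a summary in numbers, counted over reactions of one class), made from 30 reactions that we computed ourselves; as drawn, each is a 1,3-dipolar cycloaddition of a diazo compound to an alkene; all of them pair a diazo compound with 1,1-dicyanoethene, N-allylmaleimide, or a monosubstituted or 1,1-disubstituted alkene; the card takes, of each reaction, the path that bonds the substituted carbon of the alkene to the carbon end of the dipole. Measured from the separated molecules, every barrier here is an electronic energy at ωB97M-V/def2-TZVP//B3LYP-D3(BJ)/def2-SVP in the gas phase. With 14.1 kcal/mol as their median, eight of ten of the card's barriers fall between 9.1 kcal/mol and 20.5 kcal/mol. Tried on its own members, each left out in turn, the median of the others misses the calculated barrier by 3.9 kcal/mol on the mean; 30% of these estimates lie within two kcal/mol. The card's estimate for this reaction, made without it, comes to 14.2 kcal/mol. The calculation on this reaction itself puts the barrier at 13.9 kcal/mol. That lies inside the span of the card's middle eight tenths. The estimate is 0.3 kcal/mol too high; this miss is smaller than the card's mean error, 3.9 kcal/mol. At the saddle point, C6-C3 spans 2.26 Å to 2.42 Å over the card's middle eight tenths, is estimated at 2.33 Å and calculated at 2.28 Å; N2-C4 spans 1.92 Å to 2.17 Å over the card's middle eight tenths, is estimated at 2.09 Å and calculated at 2.16 Å.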